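Which bonds change in the step `CC[C@@:8]1(c2ccc(Cl)cc2)[CH2:9][C:3](=O)[O:7]1>>CC[C:8](c1ccc(Cl)cc1)=[CH2:9].O=[C:3]=[O:7]`, and what barrier does it carry in two kinds of calculation?

As drawn, from left to right, this step is a loss of carbon dioxide from a beta-lactone ([2+2] cycloreversion to an alkene).

Two bonds have to be broken: C9-C3 breaks and C8-O7 breaks. Two bonds have to be made double: C9-C8 rises to a double bond and O7-C3 rises to a double bond. No bond forms between atoms that are apart in the reactant.

The reactant, `CC[C@@:8]1(c2ccc(Cl)cc2)[CH2:9][C:3](=O)[O:7]1`, is a single molecule built on a four-membered ring of C8, C9, C3 and O7, and all four ring bonds change. The two that break lie opposite each other in the ring, and the two that become double lie opposite each other as well. C3 is the carbonyl carbon of a cyclic ester: it bears a double bond to an oxygen outside the ring and single bonds to O7 and C9. O7 is the ring oxygen that links C3 to C8. C9 is a methylene group with two hydrogens, set between C3 and C8. C8 is the fully substituted ring carbon, and it carries an ethyl group and a para-chlorophenyl ring besides O7 and C9. With four different groups on it, C8 is drawn as a stereocentre. The ethyl group and the para-chlorophenyl ring stay on C8 throughout the step.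

Two molecules leave the step. In `[CH2:9]=[C:8](CC)c1ccc(Cl)cc1` the new double bond joins a methylene end, C9, to C8, which is a stereocentre no longer. In `O=[C:3]=[O:7]` C3 bears two double bonds to oxygen, one of them to O7.

Geometries from B3LYP-D3(BJ)/def2-SVP; on them electronic energies in the gas phase, barriers from the reactant at its lowest located minimum.

38.4 kcal/mol at M06-2X/def2-TZVP, 38.5 kcal/mol at ωB97M-V/def2-TZVP: this step's barrier moves by +0.1 kcal/mol between the two.

Eight of ten of the 167 steps of its class computed alike show a move between -1.2 kcal/mol and 0.0 kcal/mol, with a median of -0.6 kcal/mol: this step lies over the upper end of that span.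

Add the class's median to a barrier at M06-2X/def2-TZVP: in eight of ten or more of these steps the sum lay within 0.6 kcal/mol of the barrier at ωB97M-V/def2-TZVP; on a next step of the class allow for as much.

This step's own sum, 37.8 kcal/mol, misses its barrier at ωB97M-V/def2-TZVP by 0.7 kcal/mol: more than the allowance; with nothing added the two barriers lie 0.1 kcal/mol apart; this step is one of the 167 steps counted.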